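`CC(=O)c1ccc([C:4]2=[CH:3][O:7][C:2]2(C)C)cc1`

A: The bonds to watch are O7-C2, O7-C3, C4-C2 and C3-C4, in `CC(=O)c1ccc([C:4]2=[CH:3][O:7][C:2]2(C)C)cc1>>CC(=O)c1ccc([C:4]([CH:3]=[O:7])=[C:2](C)C)cc1`. O7-C2 breaks. O7-C3 rises to a double bond, C4-C2 rises to a double bond, and C3-C4 drops to a single bond.

B: Does a bond form between atoms that start unconnected?

A: As drawn, none does. The oxygen-containing ring of the reactant has four atoms. In the product, C2, C4, C3 and O7 stand in an open chain, in that order. As drawn, from left to right, this step is a four-electron ring opening of a 2H-oxete.

B: What sits on those atoms?

A: C2 carries two methyl groups and C3 a single hydrogen. C4 bears the phenyl ring, which has an acetyl group in the para position. O7 links C2 and C3, and C3 and C4 share the double bond of the ring.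

B: Then the saddle point. How long is the breaking bond there?

A: The optimised structures have O7-C2 measuring 1.50 Å at the reactant end of the path, and O7-C2 measuring 2.09 Å at the transition state. For what comes next, bond orders are Wiberg bond orders in the IAO basis and charges are IAO charges, at B3LYP-D3(BJ)/def2-SVP.

B: How much of O7-C2 remains at that point, and what has become of the bonds around it?

A: O7-C2 stands at 60% of its change in bond order at the transition state, with an O7-C2 bond order of 0.39. Around it the saddle point carries an O7-C3 bond order of 1.44, a C4-C2 bond order of 1.14 and a C3-C4 bond order of 1.40.

B: Where does that place it on the path, and does anything happen in separate stages?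

A: The transition state is central, and along the path the bonds change in one stage.

B: Does O7 pick up charge as O7-C2 stretches, and what about C2?

A: The calculation shows O7 with a charge of -0.36 e at the reactant end of the path, and O7 with a charge of -0.45 e at the transition state. Across the breaking bond stands C2 with a charge of 0.26 e at the reactant end of the path, and C2 with a charge of 0.28 e at the transition state.

B: How high is the climb, and where does the step end?

A: Unless something else is named, an energy here is a free energy (low modes after Grimme, 1 M) at PBE0-D3(BJ)/def2-TZVP on geometries from B3LYP-D3(BJ)/def2-SVP in the gas phase, and a barrier is counted from the reactant at its lowest located minimum. The climb comes out as a barrier in free energy (low modes after Grimme, 1 M) above the reactant at its lowest located minimum at PBE0-D3(BJ)/def2-TZVP//B3LYP-D3(BJ)/def2-SVP in the gas phase that comes to 24.5 kcal/mol. The step ends with a reaction energy of -15.8 kcal/mol in free energy (low modes after Grimme, 1 M) between the separate, relaxed molecules of the two sides at PBE0-D3(BJ)/def2-TZVP//B3LYP-D3(BJ)/def2-SVP in the gas phase.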